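Which groups sit at the reacting atoms? The starting molecule `CC1(C)C(=O)O[C@@H]1c1ccc(Br)cc1` holds a four-membered ring of three carbons and one oxygen. With labels on the reacting atoms it reads `C[C:2]1(C)[C:8](=O)[O:6][C@@H:7]1c1ccc(Br)cc1`. C2 carries two methyl groups and is bonded to both C7 and C8. C8 is the carbonyl carbon, with a double bond to an oxygen outside the ring and a single bond to the ring oxygen O6. O6 links C8 to C7. C7 carries one hydrogen and a bromophenyl group, with the bromine para to C7.

Which bonds can go? Each way out of the ring breaks two ring bonds and leaves two separate molecules. One way is the loss of a ketene, `C[C:2]1(C)[C:8](=O)[O:6][C@@H:7]1c1ccc(Br)cc1>>C[C:2](C)=[C:8]=O.Brc1ccc([CH:7]=[O:6])cc1`. Here C2-C7 and O6-C8 break, C2-C8 rises to a double bond and C7-O6 rises to a double bond. The ketene `CC(C)=C=O` departs from the aldehyde `O=Cc1ccc(Br)cc1`. The other way is the loss of carbon dioxide, `C[C:2]1(C)[C:8](=O)[O:6][C@H:7]1c1ccc(Br)cc1>>C[C:2](C)=[CH:7]c1ccc(Br)cc1.O=[C:8]=[O:6]`. Here C2-C8 and C7-O6 break, C2-C7 rises to a double bond and O6-C8 rises to a double bond. This leaves the alkene `CC(C)=Cc1ccc(Br)cc1` and `O=C=O`. Each bond that breaks on one path is a bond that gains double-bond character on the other. The reactants drawn for the two paths are mirror images, but either enantiomer can take either path.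

Which of the two should have the lower barrier? The forecaster expected that the loss of carbon dioxide would have the lower one. It reasoned that the ring oxygen would begin to leave C7 as charge separated across the ring. It expected positive charge on C7 and negative charge on the departing carboxyl unit. The forecaster argued that the aryl ring would delocalize the positive charge at this benzylic carbon. The forecaster thought that carbon dioxide and a well-substituted alkene would pull that transition state down. It judged that breaking C2-C7 would leave charge or radical character on a quaternary centre, and that a ketene and an aldehyde would be far less stabilizing products. The forecaster expected that the two barriers would lie clearly apart.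

Unless something else is named, an energy here is an electronic energy at ωB97M-V/def2-TZVP on geometries from B3LYP-D3(BJ)/def2-SVP in the gas phase, and a barrier is counted from the reactant at its lowest located minimum. The blind forecast that the loss of carbon dioxide path would have the lower barrier holds: the barrier in electronic energy above the reactant at its lowest located minimum at ωB97M-V/def2-TZVP//B3LYP-D3(BJ)/def2-SVP in the gas phase on the loss of carbon dioxide path, 44.1 kcal/mol, is lower than that on the loss of a ketene path, 60.1 kcal/mol. As to the size of the separation, the blind forecast of 13.0 kcal/mol for the gap by which the loss of carbon dioxide path would lie below the other, both barriers taken in electronic energy above the reactant at its lowest located minimum at ωB97M-V/def2-TZVP//B3LYP-D3(BJ)/def2-SVP in the gas phase, came out 3.0 kcal/mol too small.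

How do the two paths stand in the calculation, barrier against barrier and product against product? Put side by side, the barrier in electronic energy above the reactant at its lowest located minimum at ωB97M-V/def2-TZVP//B3LYP-D3(BJ)/def2-SVP in the gas phase of the loss of a ketene path lies 16.0 kcal/mol above that of the loss of carbon dioxide path. The loss of carbon dioxide path is favoured over the loss of a ketene path, of the paths computed. For the separated molecules on each side, the reaction energy in electronic energy between the separate, relaxed molecules of the two sides at ωB97M-V/def2-TZVP//B3LYP-D3(BJ)/def2-SVP in the gas phase on the loss of carbon dioxide path, -8.9 kcal/mol, is lower than that on the loss of a ketene path, 34.1 kcal/mol.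

What do the two transition states look like? For the bonds in the ring, by bond order is meant the Wiberg bond order in the IAO basis, at B3LYP-D3(BJ)/def2-SVP.

Take the ketene path first. Its saddle point shows lengths of 2.55 Å for C2-C7 and 1.72 Å for O6-C8 at the transition state of the loss of a ketene path. Of the two breaking bonds, C2-C7 is further along than O6-C8 at the transition state of the loss of a ketene path. Along the path as a whole, the transition state of the loss of a ketene path is late.

The carbon dioxide path comes next, with its own pair of breaking bonds. Its saddle point shows lengths of 1.73 Å for C2-C8 and 2.24 Å for C7-O6 at the transition state of the loss of carbon dioxide path. Within this pair, C7-O6 is further along than C2-C8 at the transition state of the loss of carbon dioxide path. Along this path as a whole, the transition state of the loss of carbon dioxide path is central.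

How do the two saddle points compare, bond pair against bond pair? Taking each pair of breaking bonds as a unit, the mean share of their change in bond order that the two breaking bonds have made at the transition state of the loss of a ketene path, 66%, is larger than that at the transition state of the loss of carbon dioxide path, 58%. On the second count, the synchronicity at the transition state of the loss of a ketene path, 0.81, is larger than that at the transition state of the loss of carbon dioxide path, 0.58.

One question remains: how do the two barriers stand on the level of the geometries alone? There, the barrier in electronic energy above the reactant at its lowest located minimum at B3LYP-D3(BJ)/def2-SVP in the gas phase on the loss of a ketene path, 51.3 kcal/mol, is higher than that on the loss of carbon dioxide path, 37.0 kcal/mol.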